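The problem as it is set: for the rearrangement `C[O:3][C@:2](N)(O)[C@H:9](C)[O:6]C>>C[O:3][C@H:9](C)[C@:2](N)(O)[O:6]C`, how high is the barrier, and what is the reaction energy? The convention comes with the question: what follows is electronic energy at B3LYP-D3/TZVP in the gas phase wherever nothing else is named, with each barrier counted from the reactant as the data set optimised it on its own. The RGD1 data set reports no path followed from this saddle point at a DFT level; it assigned the saddle point to this reaction with a trained classifier; the energies, at B3LYP-D3/TZVP, are the set's own, and the bond orders and charges are ours, at B3LYP-D3(BJ)/def2-SVP on the set's geometries.

The solution begins with the drawn structures. The reactant `C[O:6][C@@H:9](C)[C@@:2](N)(O)[O:3]C` holds two neighbouring saturated carbons, C2 and C9. C2 carries an amino group, a hydroxyl group and the methoxy oxygen O3. C9 carries a hydrogen, a methyl group and the methoxy oxygen O6. In the product `C[O:3][C@H:9](C)[C@:2](N)(O)[O:6]C` the two methoxy groups have changed places. Four bonds change: C2-O3 breaks and C9-O6 breaks, while C2-O6 forms and C9-O3 forms. The carbon-carbon bond between C2 and C9 is drawn on both sides. The reacting atoms C2, O3, C9 and O6 form a ring of four atoms at the saddle point.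

What kind of transition state goes with such an exchange, and how high does it lie? The forecaster reasoned that two oxygens bridging the same carbon-carbon bond at once should be a badly disfavoured arrangement, so that the barrier would be very high for a bare alkyl case. It reasoned that the amino and hydroxyl groups on C2 could support positive charge there by lone-pair donation, and that this should bring the barrier down. To the forecaster C9 was the carbon with the poorer means of carrying charge, so its two changing bonds should be the tighter ones. The forecaster expected the oxygens to sit a little closer to C9 than to C2, and it argued that a bridging oxygen could not come much closer than a stretched distance to both carbons.

The geometry is the question to take up next. The calculation gives, for the saddle point, lengths of 2.19 Å for C2-O6 and 1.93 Å for C9-O3 and 2.19 Å for C2-O3 and 1.95 Å for C9-O6 at the transition state. On the forming bond at C9: the forecast of 2.05 Å for C9-O3 was 0.12 Å too long, which counts as a hit. On the breaking bond at C9: the forecast of 2.00 Å for C9-O6 was 0.05 Å too long, which counts as a hit.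

How far has each bond changed in this one picture? A definition is needed here: by bond order is meant the Wiberg bond order in the IAO basis, by charge the IAO charge, at B3LYP-D3(BJ)/def2-SVP on the data set's geometries. At C2 the calculation finds that C2-O3 has made 87% of its change in bond order at the transition state, and C2-O6 has made 16% of its change in bond order. At C9 it finds that C9-O6 has made 61% of its change in bond order, and C9-O3 has made 40% of its change in bond order. Over the whole ring, the four forming and breaking bonds have made 51% of their change in bond order on average, and this is a central transition state. The charges that the calculation gives show C2 with a charge of 0.49 e at the transition state and C9 with a charge of 0.10 e, with O3 with a charge of -0.59 e and O6 with a charge of -0.59 e.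

There remains the height. The calculation gives a 69.4 kcal/mol barrier in electronic energy at B3LYP-D3/TZVP in the gas phase (above the reactant as the data set optimised it on its own). On the barrier: the blind forecast of 48.0 kcal/mol for the barrier in electronic energy at B3LYP-D3/TZVP in the gas phase (above the reactant as the data set optimised it on its own) was 21.4 kcal/mol too low. The two sides differ in which methoxy group stands on which carbon and, with both C2 and C9 inverted, are mirror images, and the calculation gives a reaction energy in electronic energy at B3LYP-D3/TZVP in the gas phase (between the molecules of the two sides, each as the data set optimised it on its own) that comes to -0.6 kcal/mol, a gap that can only come from the conformers computed. For the way back it gives a reverse barrier of 70.0 kcal/mol in electronic energy at B3LYP-D3/TZVP in the gas phase (above the product as the data set optimised it on its own).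

Answer: a barrier of 69.4 kcal/mol in electronic energy at B3LYP-D3/TZVP in the gas phase (above the reactant as the data set optimised it on its own); a reaction energy of -0.6 kcal/mol in electronic energy at B3LYP-D3/TZVP in the gas phase (between the molecules of the two sides, each as the data set optimised it on its own).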